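What has to happen between `N#C[C:8]#[N+:1][O-:6]` and `C/[CH:4]=[CH:5]\C#N` to reach `C[C@@H:4]1[O:6][N:1]=[C:8](C#N)[C@@H:5]1C#N`? Read from the drawn structures, C8-C5 forms and O6-C4 forms. The triple bond C8-N1 drops to a double bond, and the double bond C5-C4 drops to a single bond. One partner brings C8, N1 and O6 in a row, with a formal positive charge on N1 and a formal negative charge on O6. The other partner brings the alkene carbons C4 and C5; C4 carries a methyl group, C5 a cyano group. At the saddle point the reacting atoms form a ring of five atoms. The saddle point and the minima on both sides of it were optimised at B3LYP-D3(BJ)/def2-SVP in the gas phase; every other level named below is a single point on those structures.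

A sceptic asks at once what a barrier for this step is worth when it is quoted from one level alone. By how much does the number differ when the level is exchanged? In which direction? And is the reaction energy as sensitive to the choice as the barrier?

Before any energy the convention has to be fixed: unless something else is named, an energy here is an electronic energy at B3LYP-D3(BJ)/def2-SVP in the gas phase, and a barrier is counted from the separated molecules.

The shifts come before the barriers themselves. For the plain variant with the other basis set, going from B3LYP-D3(BJ)/def2-SVP to B3LYP/6-31G(d)//B3LYP-D3(BJ)/def2-SVP, in electronic energy in the gas phase, raises the barrier, counted from the separated molecules, by 4.3 kcal/mol. What does the next level do? Here going from B3LYP-D3(BJ)/def2-SVP to PBE0-D3(BJ)/def2-SVP//B3LYP-D3(BJ)/def2-SVP, in electronic energy in the gas phase, moves the barrier, counted from the separated molecules, by 0.3 kcal/mol, which counts as about the same. For the third of them, going from B3LYP-D3(BJ)/def2-SVP to ωB97X-D/def2-SVP//B3LYP-D3(BJ)/def2-SVP, in electronic energy in the gas phase, raises the barrier, counted from the separated molecules, by 3.3 kcal/mol.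

What, then, are the heights behind these differences? In the same order of levels, with the saddle point and the minima on both sides kept as optimised at B3LYP-D3(BJ)/def2-SVP, the barrier in electronic energy above the separated molecules in the gas phase comes to 12.2 kcal/mol at B3LYP-D3(BJ)/def2-SVP, 16.5 kcal/mol at B3LYP/6-31G(d), 12.5 kcal/mol at PBE0-D3(BJ)/def2-SVP and 15.5 kcal/mol at ωB97X-D/def2-SVP.

There remains the energy between the two sides of the step. The geometry's own level yields a reaction energy of -34.2 kcal/mol in electronic energy between the separate, relaxed molecules of the two sides at B3LYP-D3(BJ)/def2-SVP in the gas phase. The next single point returns a reaction energy of -32.5 kcal/mol in electronic energy between the separate, relaxed molecules of the two sides at B3LYP/6-31G(d)//B3LYP-D3(BJ)/def2-SVP in the gas phase. Then comes a reaction energy of -41.0 kcal/mol in electronic energy between the separate, relaxed molecules of the two sides at PBE0-D3(BJ)/def2-SVP//B3LYP-D3(BJ)/def2-SVP in the gas phase. The series closes with a reaction energy of -42.4 kcal/mol in electronic energy between the separate, relaxed molecules of the two sides at ωB97X-D/def2-SVP//B3LYP-D3(BJ)/def2-SVP in the gas phase.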